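I look at the step: `CC1(C)[C@H]([C@@H]2[C@H]3CC[C@@]23C)[C@H]1C[C@@H]([OH:4])[C:8](C)=[O:1].[RuH:6]<-1<-2<-3<-4<-56(<-[NH:5](CC[O:3]6)C)<-[c]6(C)[cH]5[c]4(C)[cH]3[c]2(C)[cH]61>>CC1(C)[C@H]([C@@H]2[C@H]3CC[C@@]23C)[C@H]1C[C@@H]([OH:4])[C@@H:8](C)[OH:1].[Ru:6]<-1<-2<-3<-4<-56([O:3]CC[N:5]6C)<-[cH]6[c]5(C)[cH]1[c]2(C)[cH]3[c]46C`. Both energies and geometries stem from OrbMol v2 (a neural network potential). I walk in from the far end of the organic partner. I find a cyclopropane ring with two methyl groups on one carbon. Its neighbouring ring carbon carries a second cyclopropane, and that ring is fused to a cyclobutane, with a methyl group on a fusion carbon. The third carbon of the first ring leads through a methylene group to a carbon bearing a hydroxyl group. The hydrogen of that hydroxyl group is H4. I step along to C8, a ketone carbon with a methyl group and O1. Here the organic partner ends, and I cross to the metal partner. H6 sits on Ru6. H5 sits on N5, and N5 carries a methyl group as well. Two carbons lead from N5 to O3, and O3 is bonded to Ru6, making a five-membered ring with the metal. On the far side of Ru6 I count six ring carbons, and every second one carries a methyl group. At the start Ru6 carries mesitylene and an amino alkoxide. Arrows mark ligand atoms that lend electrons to the metal, and arrows from neighbouring carbons stand for one side-on hold.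

Now I name the event. The change drawn is a transfer of two hydrogens, one from ruthenium and one from nitrogen, to a carbonyl group. In the drawing C8-H6 and O1-H5 form while Ru6-H6 and N5-H5 break. This is a single step of the cycle, from a complex taken as already formed.

The drawing leaves me some questions. Do the partners stay together? Do H6 and H5 travel in step, or does one go ahead? Where does H4 go relative to O3? Does anything stop on the way? What do the energies leave out?

I take the partners and the end points in turn. The two molecules make up one complex at the start and at the end. No bond lengths are given for the start and the end, as too few were checked. Now I read the four moving bonds. C8-H6 is 1.20 Å at the saddle, and Ru6-H6 is 1.88 Å at the transition state. N5-H5 measures 1.19 Å at the saddle point, and at the saddle point O1-H5 reads 1.32 Å. I check the frame around them. At the transition state O1-C8 measures 1.34 Å, and Ru6-N5 is 2.10 Å at the saddle. The angle Ru6-H6-C8 is 153° in the transition structure, and the angle N5-H5-O1 measures 170° in the transition structure. The hydride is across at the saddle point, and what remains is the move of the proton. I turn to the hydroxyl group. The distance H4···O3 moves from 1.7 Å through 2.0 Å at the transition state to 2.0 Å.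

Now I want the energies, and I note where they come from. OrbMol v2 approximates ωB97M-V with def2-TZVPD. The path runs through to the alcohol, and it is less sure that no ion pair, with the hydride alone moved, lies on the way behind a saddle point of its own. The measure is gas-phase electronic energy, from the first minimum; a small network taught on like steps at ωB97M-V/def2-TZVPD adjusted the electronic energies and left the geometries unchanged. The forward step has a 15.1 kcal/mol barrier. One arrangement and conformer of the partners was followed, and a lower one is not ruled out. The second minimum sits 6.3 kcal/mol above the first. The product form faces a return barrier of 8.8 kcal/mol. Zero-point energy is missing from the electronic energies, while a hydrogen moves in this step.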